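In the acyl azide `[N-:2]=[N+:6]=[N:7][C:5](=O)[CH2:9]Br`, the carbonyl carbon C5 has three neighbours: the oxygen, N7 of the azide chain N7, N6, N2, and the methylene carbon C9, which bears the bromine. The products are `[N:2]#[N:6]` and `O=[C:5]=[N:7][CH2:9]Br`, and setting them against the reactant fixes the bond changes. C9 is bonded to C5 in the reactant and to N7 in the product, so C9-C5 breaks and C9-N7 forms. The bromine stays on C9, and the oxygen stays on C5. N7-N6 breaks as well, and N6 and N2 leave as the nitrogen molecule. N6-N2, drawn double in the azide, is drawn triple in that molecule. C5-N7 rises to a double bond. All of these changes belong to the same step. The saddle point and the minima on both sides were optimised at B3LYP-D3(BJ)/def2-SVP in the gas phase, and every other level below is a single point on those geometries. How high is the barrier of this step, how large is its reaction energy, and how far do the two numbers differ from level to level? Unless something else is named, an energy here is an electronic energy at B3LYP-D3(BJ)/def2-SVP in the gas phase, and a barrier is counted from the reactant at its lowest located minimum. The level of the geometries has a barrier in electronic energy above the reactant at its lowest located minimum at B3LYP-D3(BJ)/def2-SVP in the gas phase that comes to 37.3 kcal/mol. Next to this barrier stands a reaction energy of -45.8 kcal/mol in electronic energy between the separate, relaxed molecules of the two sides at B3LYP-D3(BJ)/def2-SVP in the gas phase. The first single point differs from the level of the geometries by the dispersion term alone. The calculation now yields a barrier in electronic energy above the reactant at its lowest located minimum at B3LYP/def2-SVP//B3LYP-D3(BJ)/def2-SVP in the gas phase that comes to 37.0 kcal/mol. Beside it stands a reaction energy of -48.6 kcal/mol in electronic energy between the separate, relaxed molecules of the two sides at B3LYP/def2-SVP//B3LYP-D3(BJ)/def2-SVP in the gas phase. At B3LYP-D3(BJ)/def2-SVP, in electronic energy, the D3(BJ) dispersion term moves the barrier, counted from the reactant at its lowest located minimum, by 0.3 kcal/mol, which counts as about the same. What becomes of both numbers when the basis set is exchanged under the same functional name? The answer for the barrier is a barrier in electronic energy above the reactant at its lowest located minimum at B3LYP/6-31G(d)//B3LYP-D3(BJ)/def2-SVP in the gas phase that comes to 32.5 kcal/mol. The two sides are then related by a reaction energy of -49.3 kcal/mol in electronic energy between the separate, relaxed molecules of the two sides at B3LYP/6-31G(d)//B3LYP-D3(BJ)/def2-SVP in the gas phase. Set against B3LYP-D3(BJ)/def2-SVP, B3LYP/6-31G(d)//B3LYP-D3(BJ)/def2-SVP lowers the barrier, counted from the reactant at its lowest located minimum, by 4.8 kcal/mol, both in electronic energy in the gas phase. Two other functionals remain, and both use one further basis set. The first of them has a barrier in electronic energy above the reactant at its lowest located minimum at ωB97X-D/def2-TZVP//B3LYP-D3(BJ)/def2-SVP in the gas phase that comes to 34.0 kcal/mol. Alongside comes a reaction energy of -51.6 kcal/mol in electronic energy between the separate, relaxed molecules of the two sides at ωB97X-D/def2-TZVP//B3LYP-D3(BJ)/def2-SVP in the gas phase. Set against B3LYP-D3(BJ)/def2-SVP, ωB97X-D/def2-TZVP//B3LYP-D3(BJ)/def2-SVP lowers the barrier, counted from the reactant at its lowest located minimum, by 3.3 kcal/mol, both in electronic energy in the gas phase. The second of them has a barrier in electronic energy above the reactant at its lowest located minimum at ωB97M-V/def2-TZVP//B3LYP-D3(BJ)/def2-SVP in the gas phase that comes to 28.6 kcal/mol. With it comes a reaction energy of -53.9 kcal/mol in electronic energy between the separate, relaxed molecules of the two sides at ωB97M-V/def2-TZVP//B3LYP-D3(BJ)/def2-SVP in the gas phase. Set against B3LYP-D3(BJ)/def2-SVP, ωB97M-V/def2-TZVP//B3LYP-D3(BJ)/def2-SVP lowers the barrier, counted from the reactant at its lowest located minimum, by 8.7 kcal/mol, both in electronic energy in the gas phase.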